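`C[C:1](O[CH2:3]N)=[C:7](C)[CH3:6]`

Note to self on the bonds. Two bonds form: H3-H6 and C3-C1. Two bonds break: C3-H3 and C6-H6. Alongside these, C1-C7 drops to a single bond and C6-C7 rises to a double bond. Written out, the step is `C[C:1](O[CH2:3]N)=[C:7](C)[CH3:6]>>C[C:1]1([C:7](C)=[CH2:6])O[CH:3]1N.[H][H]`.

Reading the reactant `C[C:1](O[CH2:3]N)=[C:7](C)[CH3:6]`: C1 and C7 are the two alkene carbons. C1 carries a methyl group and the ether oxygen; that oxygen leads on to C3, which holds the amino group and H3. C7 carries a methyl group of its own and also C6, the methyl carbon that holds H6. C3 and C1 are already linked through the oxygen, so joining them closes a three-membered ring made of these two carbons and the oxygen. That ring is the one drawn in the product `[CH2:6]=[C:7](C)[C:1]1(C)O[CH:3]1N`, with the double bond now moved out to the methylene end. H3 and H6 leave as `[H][H]`.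

At the saddle point the reacting atoms form a ring of six atoms: C1, C3, H3, H6, C6 and C7.

The saddle point and the minima on both sides were optimised at B3LYP-D3(BJ)/def2-SVP in the gas phase. The other two levels are single points on those same geometries. What I want to keep for later: how high is this barrier, and by how much does the number differ when the level is changed?

Convention before any energy: unless something else is named, an energy here is an electronic energy at B3LYP-D3(BJ)/def2-SVP in the gas phase, and a barrier is counted from the minimum at the reactant end of the path.

Shifts come before the absolute values, taking the levels one by one. For the single points with the Minnesota-type level, set against B3LYP-D3(BJ)/def2-SVP, M06-2X/def2-TZVP//B3LYP-D3(BJ)/def2-SVP raises the barrier, counted from the minimum at the reactant end of the path, by 8.6 kcal/mol, both in electronic energy in the gas phase. For the range-separated level, set against B3LYP-D3(BJ)/def2-SVP, ωB97M-V/def2-TZVP//B3LYP-D3(BJ)/def2-SVP raises the barrier, counted from the minimum at the reactant end of the path, by 9.0 kcal/mol, both in electronic energy in the gas phase.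

Now the barriers themselves, in the same order of levels: on the geometries optimised at B3LYP-D3(BJ)/def2-SVP, the saddle point's and those of the minima on both sides, the barrier in electronic energy above the minimum at the reactant end of the path in the gas phase comes to 89.4 kcal/mol at B3LYP-D3(BJ)/def2-SVP, 98.0 kcal/mol at M06-2X/def2-TZVP and 98.4 kcal/mol at ωB97M-V/def2-TZVP.

How does the reaction energy come out at each of the three levels? The geometry's own level has a 34.3 kcal/mol reaction energy in electronic energy between the minima at the two ends of the path at B3LYP-D3(BJ)/def2-SVP in the gas phase. Next in the order stands a 32.2 kcal/mol reaction energy in electronic energy between the minima at the two ends of the path at M06-2X/def2-TZVP//B3LYP-D3(BJ)/def2-SVP in the gas phase. The remaining single points yield a 32.2 kcal/mol reaction energy in electronic energy between the minima at the two ends of the path at ωB97M-V/def2-TZVP//B3LYP-D3(BJ)/def2-SVP in the gas phase.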